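`COC(OC)[C@@H]1C[C@:9]2(C)[N:4]=[CH:3][C@H:1]1[N:7]=[N:6]2`

All right, let us look at the board and start with what sits on the reacting atoms. C9 carries a methyl group and a methylene, and it is bonded to N4 and to N6. C1 carries one hydrogen, and it is bonded to C3, to N7 and to the methine that holds the dimethyl acetal. Three bridges join C9 and C1. One is N4 and C3, joined by a double bond. Another is N6 and N7, also joined by a double bond. The third is the methylene and the acetal-bearing methine.

Here is the step we are drawing: `COC(OC)[C@@H]1C[C@:9]2(C)[N:4]=[CH:3][C@H:1]1[N:7]=[N:6]2>>COC(OC)[C@@H]1C[C:9](C)=[N:4][CH:3]=[CH:1]1.[N:7]#[N:6]`.

The step drawn here, read from left to right, is a retro-Diels-Alder loss of dinitrogen from the bicyclic adduct of an azine and an alkene.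

As drawn, C9-N6 and N7-C1 break, N6 and N7 leave as dinitrogen, C9-N4 rises to a double bond, C1-C3 rises to a double bond, and C3-N4 drops to a single bond.

The forecaster reasoned that the triple bond of dinitrogen and the new conjugation should make the step strongly downhill, so the transition state should come early. The forecaster argued that the alkyl groups and N4 should stabilise partial positive or radical character at C9, and that C1 would have less of that help. The forecaster concluded that C9-N6 should lengthen first and N7-C1 should lag, in one concerted stage with no intermediate. The forecaster assumed that the new conjugation should help to hold the barrier down.

Let us walk from the reactant end toward the product end. Unless something else is named, an energy here is an electronic energy at B3LYP-D3(BJ)/def2-SVP in the gas phase, and a barrier is counted from the minimum at the reactant end of the path. By bond order is meant the Wiberg bond order in the IAO basis.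

Where does the transition state lie? The transition state lies at 26% of the stretch of the path in which the bonds change.

Our eyes stay on C9-N6 and N7-C1. 25% into the stretch of the path in which the bonds change, the electronic energy at B3LYP-D3(BJ)/def2-SVP in the gas phase stands at 6.9 kcal/mol above the minimum at the reactant end of the path; C9-N6 is 1.80 Å long (bond order 0.58), N7-C1 is 1.81 Å long (0.60).

Now the height of the climb. The calculation arrives at a barrier in electronic energy above the minimum at the reactant end of the path at ωB97M-V/def2-TZVP//B3LYP-D3(BJ)/def2-SVP in the gas phase that comes to 10.4 kcal/mol. The path itself has a barrier in electronic energy above the minimum at the reactant end of the path at B3LYP-D3(BJ)/def2-SVP in the gas phase that comes to 7.0 kcal/mol. The blind forecast of 24.0 kcal/mol for the barrier in electronic energy above the minimum at the reactant end of the path at B3LYP-D3(BJ)/def2-SVP in the gas phase lies 17.0 kcal/mol over the calculated value.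

Next, the timing of the saddle point. The blind forecast that the transition state would be early holds: judged by how far the bond changes have come at the transition state, 38% on average (under 40% early, over 60% late), the transition state is early; the per cent of the stretch says where it lies on the way, which is another measure.

Do C9-N6 and N7-C1 change together, or one after the other? The blind forecast that C9-N6 would change before N7-C1 along the path does not hold: along the path C9-N6 and N7-C1 change together. C9-N6 reaches half of its change at 34% of the stretch of the path in which the bonds change, and N7-C1 reaches half of its change at 34% of that stretch. C9-N6 and N7-C1 are about equally far along at the transition state.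

The blind forecast that the path would run in one stage holds: along the path the bonds change in one stage.

We go back to C9-N6 and N7-C1 once more. 77% into the stretch of the path in which the bonds change, the electronic energy at B3LYP-D3(BJ)/def2-SVP in the gas phase stands at 14.3 kcal/mol below the minimum at the reactant end of the path; C9-N6 is 2.32 Å long (bond order 0.09), N7-C1 is 2.34 Å long (0.10).

At 77% of that stretch the path is not yet at its end: the energy there lies 19.8 kcal/mol above the minimum at the product end of the path. The whole step has a reaction energy in electronic energy between the minima at the two ends of the path at B3LYP-D3(BJ)/def2-SVP in the gas phase that comes to -34.1 kcal/mol.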